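`Cl[C@H:10]1[CH2:1][C@H:6]2[CH:9]=[CH:8][C@@H:4]1[CH:7]=[CH:2]2`

A chlorine atom sits on C10, one of the reacting carbons, in the reaction as drawn: `Cl[C@H:10]1[CH2:1][C@H:6]2[CH:9]=[CH:8][C@@H:4]1[CH:7]=[CH:2]2>>Cl[CH:10]=[CH2:1].[cH:6]1[cH:9][cH:8][cH:4][cH:7][cH:2]1`. As drawn, from left to right, this step is a retro-Diels-Alder loss of an alkene from a bicyclooctadiene to an arene.

C10 also bears one hydrogen, and its neighbour C1 is a methylene carbon with no group on it. These two carbons make up the saturated bridge of the bicycle. That bridge ends at C4 and C6, the two bridgehead carbons, each bearing one hydrogen. C4 is bonded to C10, C8 and C7, while C6 is bonded to C1, C9 and C2. The other two bridges are plain alkene units: C9 and C8 joined by a double bond, and C7 and C2 joined by a double bond, with one hydrogen on each of these four carbons. The chlorine is the one substituent on the skeleton. Three bridges between the same two bridgeheads give three six-membered rings as drawn, and C4, C6 and C10 are drawn as stereocentres.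

Two bonds break: C6-C1 and C4-C10. Each is a single bond from a bridgehead into the saturated bridge. C10-C1 rises to a double bond. C6-C9, C6-C2, C8-C4 and C4-C7 gain double-bond character, and C9-C8 and C7-C2, double as drawn on the left, become bonds of the aromatic ring. That six-membered ring runs through C6, C9, C8, C4, C7 and C2 and is benzene, with one hydrogen on every carbon. The other product is chloroethene, with chlorine and one hydrogen on C10 and a methylene end at C1.

Gas phase, electronic energies, barriers from the reactant at its lowest located minimum; the geometries come from B3LYP-D3(BJ)/def2-SVP. This step's barrier is 30.7 kcal/mol at B3LYP-D3(BJ)/def2-SVP and 37.6 kcal/mol at ωB97M-V/def2-TZVP: it moves by +6.9 kcal/mol. Over 78 steps of the class, computed alike, that change has a median of +6.8 kcal/mol; its middle eight tenths run from +6.0 kcal/mol to +8.0 kcal/mol: this step lies inside that span. A next step of this class computed alike: its barrier at B3LYP-D3(BJ)/def2-SVP plus the class's median, give or take 1.2 kcal/mol, is what to expect at ωB97M-V/def2-TZVP: it held in eight of ten or more of these steps. This step's own sum, 37.5 kcal/mol, misses its barrier at ωB97M-V/def2-TZVP by 0.1 kcal/mol: within the allowance.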